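The question is which bonds change in `C=[C:4](C/[N:7]=[CH:5]\C)[NH2:6]>>C=[C:4]1C[N:7]1[CH:5](C)[NH2:6]` and how high the barrier of this step stands. N6-C5 and C4-N7 have to form, C4-N6 has to break, and C5-N7 drops to a single bond. A class means here the same pattern of bonds that form, break or change their order, between the same elements; its members are steps of two public data sets, computed anew. The reactant is an open chain with an enamine and an imine joined through one linking methylene carbon. In the enamine, C4 carries a terminal methylene group through a carbon-carbon double bond, the amino nitrogen N6 with its two hydrogens, and the linking methylene carbon. In the imine, N7 is bonded to the linking methylene carbon and doubly bonded to C5, and C5 carries a methyl group and one hydrogen. The imine double bond is drawn with the methyl group and the linking methylene carbon on the same side. The reactant has no ring and no formal charge. C4 and N7 stand two bonds apart through the linking methylene carbon, and C4 and C5 stand three bonds apart. In this step the amino nitrogen N6 changes its carbon, from C4 to C5, and N7 takes its place on C4. No hydrogen changes its atom. At the saddle point the reacting atoms form a ring of four atoms: C4, N6, C5 and N7. The product has a new three-membered ring of C4, the linking methylene carbon and N7, with the terminal methylene group outside the ring on C4. C5 now bears N6, N7, the methyl group and its hydrogen. The geometries come from B3LYP-D3(BJ)/def2-SVP; the barriers, electronic energies in the gas phase, count from the minimum at the reactant end of the path. -0.7 kcal/mol: by so much this step's barrier moves from M06-2X/def2-TZVP, 77.1 kcal/mol, to ωB97M-V/def2-TZVP, 76.4 kcal/mol. For that change the class's median is -0.8 kcal/mol over 101 steps computed alike; eight of ten lie between -1.9 kcal/mol and +0.4 kcal/mol; this step lies inside that span. Add the class's median to a barrier at M06-2X/def2-TZVP: in eight of ten or more of these steps the sum lay within 1.2 kcal/mol of the barrier at ωB97M-V/def2-TZVP; on a next step of the class allow for as much. On this step itself 77.1 kcal/mol with the median added gives 76.3 kcal/mol, 0.1 kcal/mol from the 76.4 kcal/mol at ωB97M-V/def2-TZVP: within that allowance; taken as it is, the barrier at M06-2X/def2-TZVP misses that at ωB97M-V/def2-TZVP by 0.7 kcal/mol; this step is itself among the 101 steps counted.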